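`CO[C@@H:8]1[CH:2]=[N:6][CH2:7]1`

Note to self: start with the substituents. C8 carries a methoxy group and one hydrogen, and it is the one stereocentre in `CO[C@@H:8]1[CH:2]=[N:6][CH2:7]1`: its four neighbours are the methoxy oxygen, that hydrogen, C2 and C7. C2, next to C8, has one hydrogen and no other group. C7, the other neighbour of C8, is a plain methylene with two hydrogens. N6 has no substituent at all, just its two ring neighbours, C2 and C7.

The ring has four members, three carbons and one nitrogen. Going round it: C8, C2, N6, C7, and back to C8. It holds one double bond, drawn from C2 to N6. The methoxy group is the only group on the ring that is something other than hydrogen.

With labels on the reacting atoms, the step reads `CO[C@@H:8]1[CH:2]=[N:6][CH2:7]1>>CO/[CH:8]=[CH:2]/[N:6]=[CH2:7]`. Nothing is added and nothing leaves, so reactant and product are isomers. C8-C7 breaks, and the ring opens to a chain of the same four atoms. C8-C2 rises to a double bond. N6-C7 rises to a double bond. C2-N6 drops to a single bond.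

The product is `[CH2:7]=[N:6]/[CH:2]=[CH:8]/OC`, an open chain with two double bonds joined through a single link. Now to see where everything ended up. The methoxy group stays on C8, which keeps its hydrogen and is now one end of the chain. C2 keeps its hydrogen and stands between C8 and N6. N6 is still unsubstituted, now inside the chain. C7 is the other end, a methylene end with both its hydrogens. The stereocentre at C8 is gone. As drawn, the methoxy group and N6 stand on opposite sides of the double bond from C8 to C2.

As drawn, this reaction is a four-electron ring opening of a 1-azetine; a card of that class is counted over 34 such reactions that we have computed ourselves, each with a path that joins its two ends; all of them are computed here along the path that forms the new stereogenic double bond in the (E) form, and start from a 2-phenyl-1-azetine with a group at position 4 or a 1-azetine with a group at position 3. At ωB97M-V/def2-TZVP//B3LYP-D3(BJ)/def2-SVP in the gas phase, all energies are electronic; a barrier counts from the minimum at the reactant end of the path. The card's median barrier is 33.6 kcal/mol, and eight of ten of its barriers lie between 27.8 kcal/mol and 36.4 kcal/mol. As an estimate for a member left out, the median of the others has a mean absolute error of 2.9 kcal/mol; for 41% of the members it lies within two kcal/mol. For this reaction the estimate, the median of the other members, is 33.8 kcal/mol. Its calculated barrier is 28.2 kcal/mol. This barrier lies inside the span in which eight of ten of the card's barriers lie. The estimate came out 5.6 kcal/mol too high, a miss larger than the card's mean error of 2.9 kcal/mol. At the saddle point, C8-C7 measures 2.08 Å to 2.12 Å in eight of ten of the card's reactions, 2.10 Å by the card's estimate and 2.09 Å in the calculation. Judged by how far the bond changes have come, the transition state is central.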